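`Cl[C:2]#[N+:3][N-:9]c1ccccc1.c1coc([CH:6]=[O:8])n1`

A chlorine sits on C2 and a phenyl ring on N9 in `Cl[C:2]#[N+:3][N-:9]c1ccccc1`, and an oxazole ring sits on the aldehyde carbon C6 in `c1coc([CH:6]=[O:8])n1`; the product drawn from these two is `Cl[C:2]1=[N:3][N:9](c2ccccc2)[C@H:6](c2ncco2)[O:8]1`. As drawn, from left to right, this step is a 1,3-dipolar cycloaddition of a nitrile imine to a carbonyl group.

The nitrile imine is a chain of three atoms, C2, N3 and N9, with the chlorine at one end and the phenyl ring at the other. C2 is drawn with a triple bond to N3. N3 carries a formal plus charge and N9 a formal minus charge. The aldehyde partner is uncharged: C6 holds one hydrogen, a double bond to O8, and the oxazole ring, attached through the ring carbon that stands between the ring oxygen and the ring nitrogen.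

The product carries no formal charges. Two bonds are new on the product side: C2-O8 and N9-C6. They close a ring of five atoms made up of C2, N3, N9, C6 and O8. No pair of bonded atoms comes apart in the drawing. The C2-N3 bond is drawn double in the product, and O8-C6 drops to a single bond. C2 now holds the chlorine and O8 as well as N3. C6 holds four different groups: the hydrogen, the oxazole ring, O8 and N9. The product is drawn with one defined configuration at that carbon.

The comparison is of electronic energies in the gas phase; a reaction energy is the difference between the separate, relaxed molecules of the two sides; one set of geometries, optimised at B3LYP-D3(BJ)/def2-SVP, serves both levels. The reaction energy of this step is -52.9 kcal/mol at B3LYP-D3(BJ)/def2-SVP, -45.9 kcal/mol at B3LYP-D3(BJ)/def2-TZVP: a shift of +7.0 kcal/mol. Within the class, over 67 counted steps, the median shift is +6.4 kcal/mol and eight of ten fall between +5.2 kcal/mol and +7.9 kcal/mol; this step, one of those counted, lies inside that span. Given a further step of the class, the reaction energy at B3LYP-D3(BJ)/def2-TZVP is estimated as the one at B3LYP-D3(BJ)/def2-SVP plus 6.4 kcal/mol, give or take 1.5 kcal/mol, as far as that span reaches from the median; the margin is on the shift between the two levels alone, not on how accurate either level is. Applied to this step, the rule turns -52.9 kcal/mol into -46.5 kcal/mol (plus 6.4 kcal/mol), against -45.9 kcal/mol at B3LYP-D3(BJ)/def2-TZVP; the difference, 0.6 kcal/mol, is inside the margin. This step's reaction energy is better taken from ωB97M-V/def2-TZVP, which on the same geometries gives -60.8 kcal/mol.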